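Two bonds have to be dealt with in `COc1ccc[c:5]([O:4]/[C:1](C)=[N:7]/C)c1>>COc1ccc[c:5]([N:7](C)[C:1](C)=[O:4])c1`: C5-N7 forms and C5-O4 breaks. The step drawn here, read from left to right, is a Chapman rearrangement. The molecule on the left is an imidate. Its central carbon, C1, carries a methyl group, a single bond to O4 and a double bond to N7, and N7 carries a methyl group as well. O4 links C1 to C5, a carbon of a benzene ring. The molecule on the right is an amide and an isomer of the imidate. C1 keeps its methyl group and now bears O4 as a carbonyl oxygen, while N7 holds three carbon substituents: its methyl group, C1 and C5.

Read as a change of connections, the step moves the ring carbon C5 from one end of a three-atom chain to the other. The chain itself, O4, C1 and N7 in that sequence, stands on both sides of the arrow, and only the atom that holds C5 differs. In the same step, O4-C1 rises to a double bond and C1-N7 drops to a single bond. The bond from C1 to its methyl group and the bond from N7 to its methyl group appear unchanged in both drawings.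

The reacting atoms therefore bear few groups beyond one another. C1 has the methyl group, N7 has the other methyl group, and O4 has no substituent of its own. C5 belongs to the ring, which carries a methoxy group meta to C5, with one ring carbon bearing hydrogen between them. The other ring position next to C5 also bears hydrogen, so neither neighbour of C5 in the ring has a substituent. None of the bonds of the methoxy group changes. Neither side of the arrow has a formal charge, and no second molecule enters the step as drawn. The drawings fix which atoms are bonded at each end; they carry no information on the path between the two ends.

Counted from the minimum at the reactant end of the path, the energies are electronic, at B3LYP-D3(BJ)/def2-SVP in the gas phase; how far a bond has come is measured by the share made of its change in Wiberg bond order from end to end of the path. 41.4 kcal/mol up to the saddle point, -19.1 kcal/mol from end to end of the path. The saddle point has C5-N7 at 1.83 Å (bond order 0.51) and C5-O4 at 1.71 Å (bond order 0.57). There the two forming and breaking bonds have come 46% of their way on the mean; in its class, 111 steps computed alike, the median is 46% and eight of ten lie between 45% and 47%: this step lies at that median. These steps split at their median reaction energy, -18.7 kcal/mol: the more downhill half has its saddle points at a median of 46%, the other half at 46%: within a point of each other: in this class the two halves do not part; this step is of the more downhill half. Its class beside two others computed alike, in the order of their median reaction energies; each gives that median and the median of how far the bonds have come at the saddle points: 31 steps of the kind a gas-phase insertion of a singlet carbene into the O-H bond of a single alcohol molecule: -60.7 kcal/mol, 59%; this step's own class, 111 steps: -18.7 kcal/mol, 46%; 209 steps of the kind a [1,5]-sigmatropic shift of a silyl group around a cyclopentadiene ring: +1.8 kcal/mol, 51%. A next step of this step's class has one point to allow for around the class's median: eight of ten or more of its steps keep within that.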